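The forecaster thought first of a six-membered ring of reacting atoms when it saw the reactant `[H]/N=C(CC)\N=C(\C)CC` next to its three products. It pictured a hydrogen handed across that ring while the skeleton comes apart around it. The forecaster reasoned that several sigma bonds are given up for a single new one plus some added pi bonding, so that the electronic cost should be large. It thought the ethyl carbon a poor place to receive a hydrogen, since it mistook that carbon, which is alpha to an imine group, for an unactivated alkyl carbon. The forecaster judged that the nitrogen lone pairs would help only slightly. From these points it guessed its barrier. For the geometry, the forecaster expected the breaking carbon-carbon bond to be well stretched and expected the new bond to hydrogen to be still long. The forecaster assumed that bond making and bond breaking would be about equally advanced, so it guessed a central transition state.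

Now my own reading of the drawn structures, to keep the labels straight. The labelled reaction is `[H]/N=[C:6](\[N:3]=[C:2](\C)[CH2:5]C)[CH2:1]C>>C[CH:1]=[C:6]=N.C[CH3:5].C[C:2]#[N:3]`. H1 sits on C1 in the reactant, and C1 is bonded to C6, the carbon that carries the imine group. C6 is bonded to N3, N3 is double-bonded to C2, and C2 carries the ethyl group through C5. Between reactant and products, C1-H1 breaks and C5-H1 forms, which gives ethane, `C[CH3:5]`. C5-C2 breaks and C6-N3 breaks, which leaves `C[C:2]#[N:3]` and `C[CH:1]=[C:6]=N`. C1-C6 rises to a double bond. The ring at the saddle point is H1, C1, C6, N3, C2, C5, six atoms.

The geometry comes next. The saddle point of the calculation shows 1.28 Å for C5-H1 and 1.53 Å for C1-H1 and 1.51 Å for C6-N3 and 2.41 Å for C5-C2 at the transition state. On the two bonds to the hydrogen: C5-H1 at the transition state, 1.28 Å, is shorter than C1-H1, 1.53 Å.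

A note on definitions for what comes next: charges are IAO charges and bond orders are Wiberg bond orders in the IAO basis, at B3LYP-D3(BJ)/def2-SVP on the data set's geometries. On the share of change in each bond: C5-C2 has made 75% of its change in bond order at the transition state, and C1-H1 has made 66% of its change in bond order. For the new bond, C5-H1 has made 61% of its change in bond order. The fourth bond stands apart: C6-N3 has made 23% of its change in bond order. Side by side, at the transition state, C6-N3 is less advanced than C5-C2. Over the whole set, the four forming and breaking bonds have made 56% of their change in bond order on average at the transition state. The two bonds that pick up pi character are, in the calculation, C1-C6 with a bond order of 1.20 and C2-N3 with a bond order of 2.28. For the charges on the carbons that exchange the hydrogen, the calculation gives C5 with a charge of -0.37 e and C1 with a charge of -0.27 e.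

Now the energies, with the convention written down for later: the level is B3LYP-D3/TZVP in the gas phase and the energies are given in electronic energy, unless something else is named; a barrier is counted from the reactant as the data set optimised it on its own. The RGD1 data set gives the energies, at B3LYP-D3/TZVP; ours, on the set's geometries, are the bond orders and charges, at B3LYP-D3(BJ)/def2-SVP; the set assigned the saddle point to this reaction with a trained classifier, and it reports no path followed from it at a DFT level. The calculation gives a barrier of 99.1 kcal/mol in electronic energy at B3LYP-D3/TZVP in the gas phase (above the reactant as the data set optimised it on its own). Across the step it gives a reaction energy of 33.9 kcal/mol in electronic energy at B3LYP-D3/TZVP in the gas phase (between the molecules of the two sides, each as the data set optimised it on its own). For the back reaction it gives a 65.2 kcal/mol reverse barrier in electronic energy at B3LYP-D3/TZVP in the gas phase (above the separate products, each as the data set optimised it on its own).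

The verdicts, item by item. On the barrier: the blind forecast of 52.0 kcal/mol for the barrier in electronic energy at B3LYP-D3/TZVP in the gas phase (above the reactant as the data set optimised it on its own) lies 47.1 kcal/mol under the calculated value. On the new bond to hydrogen: the blind forecast of 1.45 Å for C5-H1 at the transition state is 0.17 Å longer than the calculated value. On the breaking carbon-carbon bond: the forecast of 2.15 Å for C5-C2 is 0.26 Å shorter than the calculated value. On the position of the saddle point: the blind forecast that the transition state would be central holds: the saddle point is central.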